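`C[Si:2](C)(C)[C@@H:3]1[CH:7]=[CH:5][CH:1]=[C:4]1c1ccco1>>C[Si:2](C)(C)[C@:4]1(c2ccco2)[CH:3]=[CH:7][CH:5]=[CH:1]1`

`CCO[C:4]1=[CH:1][CH:5]=[CH:7][C@@H:3]1[Si:2](C)(C)C>>CCO[C@@:4]1([Si:2](C)(C)C)[CH:1]=[CH:5][CH:7]=[CH:3]1`

The two reactions drawn here belong to one class: read from left to right, each is a [1,5]-sigmatropic shift of a silyl group around a cyclopentadiene ring.

What stays the same in the 2-furyl member and the ethoxy member is the five-membered carbon ring with its two double bonds and the trimethylsilyl group. In each reactant, C3 is the saturated ring carbon, bearing a hydrogen and the silyl group through Si2. Its neighbour C4 is doubly bonded to C1, C1 is singly bonded to C5, and C5 is doubly bonded to C7, which is singly bonded to C3 and closes the ring. The same bonds change in both members: Si2-C4 forms and Si2-C3 breaks. In the ring, C3-C7 rises to a double bond, C1-C5 rises to a double bond, C4-C1 drops to a single bond and C5-C7 drops to a single bond. The one group that differs sits on C4: a furan ring attached through its carbon at position two in the 2-furyl member, and an ethoxy group attached through its oxygen in the ethoxy member. This group stands on a reacting atom, the carbon that takes up the silyl group, directly next to C3. Each product is a cyclopentadiene with C4 as its saturated ring carbon, bearing both the trimethylsilyl group and the 2-furyl group or the ethoxy group.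

Either member's barrier starts from the reactant at its lowest located minimum; gaps of 1.0 kcal/mol or less are left uncalled; each structure is optimised at B3LYP-D3(BJ)/def2-SVP, and the harmonic frequencies are computed on it at the same level; the level and the medium stay the same throughout: B3LYP-D3(BJ)/def2-SVP, in the gas phase; 298.15 K and 1 atm, ideal gas, are the conditions of the free energies.

The barriers in electronic energy are 17.4 kcal/mol for the 2-furyl member and 22.7 kcal/mol for the ethoxy member: the 2-furyl member has the lower barrier, by 5.3 kcal/mol.

The 2-furyl member comes to a barrier of 18.6 kcal/mol in free energy, the ethoxy member to one of 22.7 kcal/mol; the gap is 4.1 kcal/mol, and the lower barrier is the 2-furyl member's.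

Going from electronic energy to free energy, the barrier of the 2-furyl member moves by +1.2 kcal/mol, that of the ethoxy member by 0.0 kcal/mol; with its sign, as the ethoxy member's barrier less the 2-furyl member's, the gap reads +5.3 kcal/mol and then +4.1 kcal/mol: a move of 1.2 kcal/mol.

Taking the counted pairs of the class together, 132 pairs of 107 reactions, a barrier's move has a median size of 0.5 kcal/mol, a gap's move one of 0.3 kcal/mol, and eight of ten gaps move by no more than 0.6 kcal/mol; where the gap is called in electronic energy, in 98 pairs, the order holds in free energy in 93, turns in none and is too close to call in 5; this pair is among those counted.

With a further pair of the class in view, take the gap in electronic energy as the estimate of the gap in free energy, usually to within 0.6 kcal/mol; a barrier by itself moves by 0.5 kcal/mol in the median, more than a gap (0.3 kcal/mol) but less than twice as far; none of these numbers says how accurate the harmonic treatment is.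

Worked on this pair: a move of 1.2 kcal/mol, beyond the allowance of 0.6 kcal/mol; the 2-furyl member has the lower barrier in electronic energy and in free energy alike: the order holds.

How often such an estimate holds was counted on some computed cases of the class; for further cases it may hold less often.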